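The forecaster's first thought on seeing `c1(noc(c1)C)/[CH:6]=[CH:4]/[C:2](/C=C/C=C/c1noc(C)c1)=O.O=C(C[S-:7])OC>>c1(C)cc(no1)/C=C/C=C/[C:2]([O-])=[CH:4]\[C@H:6](c1cc(on1)C)[S:7]CC(=O)OC` was that a sulfur anion should attack C6 and push charge through C4 onto the oxygen on C2. The forecaster was given the drawings, the bonds that change, the method and the questions, and no number. Read left to right, the step is a conjugate addition of a thiolate to an unsaturated carbonyl compound.

The reactants are the substrate `c1c(noc1C)/[CH:6]=[CH:4]/[C:2](/C=C/C=C/c1cc(C)on1)=O` and the thioglycolate thiolate `O(C)C(=O)C[S-:7]`. In the substrate, C6 carries an isoxazole ring and C2 is the carbonyl carbon; in the thiolate, S7 bears the formal negative charge. Between the two sides C6-S7 forms, C4-C6 and the carbonyl bond at C2 drop to single bonds and C2-C4 becomes double, and the product has its negative charge drawn on the oxygen at C2.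

The forecaster expected an easy step. The forecaster reasoned that the ketone would make the acceptor strongly electrophilic. The forecaster thought that the isoxazole on C6 would add to this pull by induction. The forecaster judged sulfur a soft, polarizable nucleophile well suited to this carbon. The forecaster reasoned that in the gas phase the intrinsic barrier should be small. The forecaster argued that the barrier should stay above zero because some binding between the partners would have to be given up and C6 would have to begin to pyramidalize, losing conjugation with the ring. The forecaster expected an exergonic addition with a highly delocalized product anion, and it reasoned that the transition state should be early. The forecaster concluded that C6-S7 should remain long and loose at that point, well beyond its final length.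

A neural network potential named OrbMol v2 gave both energies and geometries. The potential was fitted to ωB97M-V with def2-TZVPD. A small network taught on like steps at the potential's target DFT level corrected both geometries and energies. Barriers count from the two partners' complex, in gas-phase electronic energy. For the climb to the saddle point, the calculation arrives at a barrier that comes to 6.3 kcal/mol. The blind forecast of 5.5 kcal/mol for the barrier ended up 0.8 kcal/mol too low. For the step as a whole, the computed profile has a reaction energy of 4.0 kcal/mol between the two end minima. At this level, and counted from the partners' complex, the step is uphill, so the guess of a downhill addition did not hold. The start is one located arrangement of the partners, in one conformer, which need not be the lowest.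

The next question concerns the structure at the transition state. Wiberg bond orders and charges were computed with GFN2-xTB. The optimised structure there has a C6-S7 bond order of 0.33 at the saddle, alongside a C4-C6 bond order of 1.49 and a C2-C4 bond order of 1.19. Between the partners, the thioglycolate thiolate has given up electron density at the transition state, and the substrate has taken up electron density at the saddle point.

That leaves the forming bond itself. The computed product has a C6-S7 distance of 1.91 Å at the end of the path, and the saddle point has C6-S7 of length 2.47 Å at the saddle point. The forecast of 2.45 Å for C6-S7 came out 0.02 Å too short. In one direction, forward or back, the barrier lies near the method's error. The saddle point lies below the separated partners.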